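In `C[C:5](=[CH2:6])[CH-:7][N+:9](c1ccccc1)=[CH2:4]>>C[C:5]1=[CH:7][N:9](c2ccccc2)[CH2:4][CH2:6]1` a phenyl group sits on N9, a methyl group on C5 and one hydrogen on C7, and C4 and C6 are methylene ends. The reactant is an open-chain azomethine ylide. N9 bears a formal positive charge and has three neighbours: C4, joined by a double bond, C7, joined by a single bond, and a carbon of the phenyl ring. C7 bears a formal negative charge and is bonded to C5. C5 also has three neighbours: C7, the methyl carbon and C6, joined by a double bond. The vinyl unit and the ylide make up an unbroken chain of five heavy atoms, running from C4 through N9, C7 and C5 to C6. The new bond C4-C6 forms between the two methylene ends of that chain. In the same step N9-C4 drops to a single bond, C5-C6 drops to a single bond, and C7-C5 rises to a double bond, which leaves N9 and C7 without formal charge. The product is an uncharged ring of five atoms, one nitrogen and four carbons. Of this reaction's class 49 reactions are computed by us and summarised on a card (the numbers of one class's reactions, counted together); each is, as drawn, a 1,5-electrocyclisation of a C-vinyl azomethine ylide; these reactions all start from an N-methyl azomethine ylide with a CH2 end and a 1-substituted vinyl group on its other carbon, or an azomethine ylide with a CH2 end and a prop-1-en-2-yl group on its other carbon and a carbon group on nitrogen. The setting: electronic energy, ωB97M-V/def2-TZVP//B3LYP-D3(BJ)/def2-SVP, the gas phase; a barrier is measured from the minimum at the reactant end of the path. The card's median barrier is 8.8 kcal/mol, and eight of ten of its barriers lie between 7.5 kcal/mol and 10.5 kcal/mol. The card checks itself: one member is left out and estimated by the median of the rest, and so each in turn; the mean miss is 1.0 kcal/mol, and for 88% of the members the estimate comes within two kcal/mol. Estimated from the other members alone, this reaction's barrier is 8.8 kcal/mol. The barrier that the calculation finds for this reaction is 8.3 kcal/mol. This barrier lies inside the span in which eight of ten of the card's barriers lie. The estimate is 0.5 kcal/mol too high; this miss is smaller than the card's mean error, 1.0 kcal/mol. At the saddle point, the card has C4-C6 between 2.43 Å and 2.54 Å in eight of ten reactions and estimates 2.50 Å; calculated: 2.51 Å.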